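Which bonds have to be made and broken in `C/C(c1ccncc1)=[C:9]1\[CH2:3][C:6](=O)[O:7]1>>CC(c1ccncc1)=[C:9]=[O:7].O=[C:6]=[CH2:3]`? As drawn, from left to right, this step is a [2+2] cycloreversion of a 4-alkylidene beta-lactone to two ketenes.

What is the starting molecule? The reactant `C/C(=[C:9]1\[CH2:3][C:6](=O)[O:7]1)c1ccncc1` has a four-membered ring. Its atoms run C9, C3, C6, O7, and the bond from O7 back to C9 closes it. C3 is a methylene carbon. C6 is a carbonyl carbon, with its carbonyl oxygen outside the ring, and its bond to the ring oxygen O7 is the ester link of the lactone. C9 is bonded to O7 and to C3, and a double bond leads from it out of the ring to an unlabelled alkene carbon.

What stands on and next to the reacting atoms? C3 carries two hydrogens. C6 carries the carbonyl oxygen. C9 carries the exocyclic double bond, and the alkene carbon at the far end of that bond bears two groups: a methyl group and a pyridine ring, attached through the ring carbon para to the ring nitrogen. Both groups stand one atom away from C9. C3 and C6 bear no carbon substituent outside the ring.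

What happens to the four ring bonds? Two bonds break: the carbon-carbon bond C3-C9 and the carbon-oxygen bond C6-O7. These two share no atom. The other two ring bonds stay, and they also share no atom: C3-C6 rises to a double bond, and O7-C9 rises to a double bond. No new bond forms between atoms that start apart.

What comes away? One molecule gives two. The fragment with C9 and O7 is the ketene `CC(=[C:9]=[O:7])c1ccncc1`: O7 is double-bonded to C9, C9 remains double-bonded to the alkene carbon, and that carbon keeps the methyl group and the pyridine ring. The fragment with C3 and C6 is the ketene `[CH2:3]=[C:6]=O`: C3 is its methylene end with two hydrogens, and C6 is bonded to the former carbonyl oxygen of the lactone. As drawn, the bonds inside the pyridine ring and the methyl group stay as they were.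

Counted from the minimum at the reactant end of the path, the energies are electronic, at B3LYP-D3(BJ)/def2-SVP in the gas phase; how far a bond has come is measured by the share made of its change in Wiberg bond order from end to end of the path. The barrier comes to 46.5 kcal/mol, the reaction energy to +23.0 kcal/mol. The saddle point in numbers: C3-C9 1.65 Å (bond order 0.74) and C6-O7 2.42 Å (bond order 0.13).

On the mean the two breaking bonds have come 57% of their way at the saddle point; the 53 steps of its class computed alike show a median of 57%, eight of ten between 54% and 62%: this step lies inside that span. Up to a reaction energy of +24.5 kcal/mol, their median, these steps make up the less uphill half, with saddle points at a median of 60%; the other half at 56%: in this class the bonds have come further at the saddle points of the less uphill steps; this step is of the less uphill half. Three classes computed alike, in the order of their median reaction energies, each with that median and with the median of how far the bonds have come at its saddle points: a 1,3-dipolar cycloaddition of an azomethine ylide to an alkene, 259 steps: -43.0 kcal/mol, 27%; a Claisen-type [3,3]-sigmatropic rearrangement of an allyl vinyl or allyl aryl ether, sulfide or amine, 2,132 steps: -16.3 kcal/mol, 44%; this step's class, 53 steps: +24.5 kcal/mol, 57%.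

Of every 100 steps of this step's class 0 have the bond in C3-C9's place further along at the saddle point, 98 the one in C6-O7's place, and in 2 the two are level or no call can be made; in this step C6-O7 is the further along. On a next step of this step's class allow for 5 points to either side of the class's median: eight of ten or more of its steps lie within that.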